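I read the drawing before anything else. The reactant is `C[C:9](C)=[CH:8][C-:6]=[NH2+:1]`. C9 carries two methyl groups and is double-bonded to C8. C8 carries H8 and is bonded to C6. C6 is drawn with a negative formal charge and a double bond to N1, which holds two hydrogens and a positive formal charge. The product is `C[CH:9](C)[C:8]#[C:6][NH2:1]`. There C9 holds the former H8 and both methyl groups, a triple bond is drawn from C8 to C6, and N1 is a neutral amino group.

Now I list the changes. C9-H8 forms. C8-H8 breaks. C9-C8 drops to a single bond. N1-C6 drops to a single bond too. The hydrogen sits on neighbouring carbons in the two pictures, so the reacting atoms C8, C9 and H8 make a ring of three atoms at the saddle point.

What would one expect from the structures alone? The forecaster pictured H8 bridging the two carbons, partly detached from both at once. It reasoned that the step trades a charge-separated reactant for a closed-shell product and so should release energy. The forecaster inferred that the saddle point should therefore lie on the reactant side, with the old bond to hydrogen stretched but still recognisable, and that the new one should be only partly made. The forecaster concluded that the breaking bond would be further along than the forming one. On the barrier, the forecaster argued that the bridging hydrogen and the rebuilding of the pi system would carry a real cost. It thought that donation from the amino group would stabilise the reactant and so add to that cost, and that the methyl groups on C9 would help only slightly.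

I take the geometry next. What are the two distances to hydrogen? The calculation gives lengths of 1.45 Å for C9-H8 and 1.25 Å for C8-H8 at the transition state. For the forming bond, the forecast of 1.45 Å for C9-H8 came out exactly right, which counts as a hit. For the breaking bond, the forecast of 1.30 Å for C8-H8 came out 0.05 Å too long, which counts as a hit.

Distances are one measure. I also want each bond's share of its change. A word on terms: by bond order is meant the Wiberg bond order in the IAO basis, by charge the IAO charge, at B3LYP-D3(BJ)/def2-SVP on the data set's geometries. On how far each has come: C9-H8 has made 41% of its change in bond order at the transition state, and C8-H8 has made 46% of its change in bond order. On which bond is further along: the blind forecast that C8-H8 would be further along than C9-H8 at the transition state does not hold: C8-H8 and C9-H8 are about equally far along at the transition state. For the saddle point as a whole, the calculation says that this is a central transition state.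

What of the skeleton? The calculation gives a C8-C6 bond order of 1.83 at the transition state and a C9-C8 bond order of 1.29. Beside them stands an N1-C6 bond order of 1.39.

Only now the energies. The convention: unless something else is named, an energy here is an electronic energy at B3LYP-D3/TZVP in the gas phase, and a barrier is counted from the reactant as the data set optimised it on its own. The energies are the RGD1 data set's own, at B3LYP-D3/TZVP; the set assigned the saddle point to this reaction with a trained classifier and reports no path followed from it at a DFT level; bond orders and charges are ours, at B3LYP-D3(BJ)/def2-SVP on the data set's geometries. How high is the climb? The calculation gives a barrier of 54.0 kcal/mol in electronic energy at B3LYP-D3/TZVP in the gas phase (above the reactant as the data set optimised it on its own). On that figure, the blind forecast of 32.0 kcal/mol for the barrier in electronic energy at B3LYP-D3/TZVP in the gas phase (above the reactant as the data set optimised it on its own) came out 22.0 kcal/mol too low. How do the two sides compare? The calculation gives a reaction energy of -7.4 kcal/mol in electronic energy at B3LYP-D3/TZVP in the gas phase (between the molecules of the two sides, each as the data set optimised it on its own). For the way back, the calculation gives a reverse barrier of 61.3 kcal/mol in electronic energy at B3LYP-D3/TZVP in the gas phase (above the product as the data set optimised it on its own).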